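Bonds to settle in `O=[C:7]=[CH:6]Cl.CC(C)(C)[CH:1]=[O:5]>>CC(C)(C)[C@@H:1]1[C@H:6](Cl)[C:7](=O)[O:5]1`: C6-C1 forms, C7-O5 forms, C6-C7 drops to a single bond, C1-O5 drops to a single bond. The step drawn here, read from left to right, is a [2+2] cycloaddition of a ketene with a carbonyl compound to a beta-lactone.

Now the partners. The ketene is `O=[C:7]=[CH:6]Cl`, chloroketene. C7 is its central carbon, with a double bond to its oxygen on one side, a double bond to C6 on the other, and no further substituent. C6 is the end carbon and carries one hydrogen and the chlorine. The other partner is `CC(C)(C)[CH:1]=[O:5]`, pivalaldehyde. C1 is the aldehyde carbon, with one hydrogen and a tert-butyl group, and O5 is its carbonyl oxygen, double-bonded to C1 and bearing nothing else.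

The pairing as drawn: the ketene's C6 goes to the aldehyde's C1, and the ketene's C7 goes to the aldehyde's O5. Carbon meets carbon at one end, carbon meets oxygen at the other. The double bond from C7 to its own oxygen stays as it is. Every atom of both molecules ends up in the one product, and nothing leaves.

What is new in `CC(C)(C)[C@@H:1]1[C@H:6](Cl)[C:7](=O)[O:5]1`: a ring of four atoms, C1, C6, C7 and O5, closed by the new bonds C6-C1 and C7-O5. C7 is now a ring carbonyl carbon, O5 a ring oxygen, C6 a ring carbon with its hydrogen and chlorine, and C1 a ring carbon with its hydrogen and tert-butyl group. C1 and C6 are both drawn as stereocentres.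

Gas phase, electronic energies, barriers from the separated molecules; the geometries come from B3LYP-D3(BJ)/def2-SVP. 14.2 kcal/mol at B3LYP-D3(BJ)/def2-SVP, 17.9 kcal/mol at ωB97M-V/def2-TZVP: this step's barrier moves by +3.7 kcal/mol between the two. Among the 357 steps of its class computed alike the median move is +4.8 kcal/mol; between +3.5 kcal/mol and +6.6 kcal/mol lie eight of ten: this step lies inside that span. In eight of ten or more of these steps the class's median, added to the barrier at B3LYP-D3(BJ)/def2-SVP, gave the barrier at ωB97M-V/def2-TZVP to within 1.8 kcal/mol: on a next step of the class computed alike allow for that much. Tried on this step: 19.0 kcal/mol expected, 17.9 kcal/mol found at ωB97M-V/def2-TZVP: off by 1.1 kcal/mol, inside the allowance.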